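The two molecules are an enal that bears fluorine on the carbon next to its aldehyde group and a six-membered cyclic enol ether, and the product joins them in a second six-membered ring fused to the ether ring: `F[C:8](=[CH2:6])[CH:1]=[O:3].C1CO[CH:5]=[CH:4]C1>>F[C:8]1=[CH:1][O:3][C@H:4]2CCCO[C@H:5]2[CH2:6]1`. Two bonds form, C6-C5 and O3-C4, and none breaks. The reactant end of the path is one complex in which the two partners lie side by side.

In e, and in the order reactant end of the path, transition state, product end, the labelled atoms bear these IAO charges, at B3LYP-D3(BJ)/def2-SVP: C6 -0.28, -0.25, -0.27; C8 0.23, 0.21, 0.21; C1 0.23, 0.11, -0.01; O3 -0.37, -0.44, -0.35; C5 0.05, 0.06, 0.09; C4 -0.24, -0.08, 0.08. C1 is the aldehyde carbon, bonded to the carbonyl oxygen O3 and to the fluorine-bearing carbon C8, and on the way to the transition state C1 has become more negative by 0.12 e: the largest such shift among the labelled atoms. C4 is the ring carbon of the enol ether's double bond that has a methylene group, and no oxygen, as its other ring neighbour; among the labelled atoms C4 has become more positive by 0.16 e on the way to the transition state, more than any other. Of the whole shift in charge on the labelled atoms about half lies before the transition state.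

The Wiberg bond orders (IAO basis, at B3LYP-D3(BJ)/def2-SVP) of the bonds that change, again at the reactant end of the path, the transition state and the product end: C6-C5 0.01, 0.52, 0.98; O3-C4 0.00, 0.29, 0.93; C8-C1 1.02, 1.33, 1.76; C6-C8 1.82, 1.32, 1.02; C1-O3 1.88, 1.52, 1.05; C5-C4 1.81, 1.35, 0.97. C6 is the terminal methylene carbon of the enal and C5 the alkene carbon attached to the ring oxygen of the enol ether, while O3-C4 joins the carbonyl oxygen to the other alkene carbon; in the endo transition state, where the reacting atoms make up a ring of six, among the bonds that form or break the one furthest along at the transition state is C6-C5, which forms, at 53% of its change in bond order; the one least far along is O3-C4, which forms, at 31%. The Wiberg orders of an atom's own changing bonds, summed at the reactant end of the path, then at the transition state, then at the product end: C1 (C8-C1 and C1-O3): 2.90, 2.85, 2.81, with less than 0.10 between the three; C4 (O3-C4 and C5-C4): 1.81, 1.64, 1.90, with its lowest value at the transition state. For the approach of the fluorinated enal to the enol ether the calculation gives a barrier of 31.5 kcal/mol in electronic energy above the separated molecules at ωB97M-V/def2-TZVP//B3LYP-D3(BJ)/def2-SVP in the gas phase.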